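`CC[CH2:2][C:10]1([S@@:7](C)=[O:4])CCCC1`

Let me read the drawing. The structure in front of me is `CCC[C:10]1([S@:7](C)=[O:4])CCC[CH2:3]1`. It holds a ring of five carbons. C10 is the ring carbon that matters. It bears a propyl chain and a sulfur, S7. That sulfur carries a methyl group and the oxygen O4. C10 has no hydrogen of its own. Any hydrogen that moves to O4 must come from a neighbour of C10. I see two kinds of neighbour: a ring carbon, C3, and the chain carbon bonded to C10, which path 1 labels C2.

That is the fork. I write the ring branch as path 2: `CCC[C:10]1([S@:7](C)=[O:4])CCC[CH2:3]1>>CCC[C:10]1=[CH:3]CCC1.C[S:7][OH:4]`. H3 leaves C3 and goes to O4. H3-O4 forms. H3-C3 breaks. C10-S7 breaks too. C3-C10 rises to a double bond, and S7-O4 drops to a single bond. What remains is `CCCC1=CCCC1`, with the double bond inside the ring. The sulfur departs as `C[S:7][OH:4]`, with S7 bonded to the methyl group and O4.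

The chain branch is path 1: `CC[CH2:2][C:10]1([S@@:7](C)=[O:4])CCCC1>>CC[CH:2]=[C:10]1CCCC1.C[S:7][OH:4]`. H2-O4 forms. H2-C2 breaks. C10-S7 breaks here as well. C2-C10 rises to a double bond, and S7-O4 drops to a single bond. The alkene is `CCC=C1CCCC1`, with the double bond outside the ring, and the sulfur fragment is again `C[S:7][OH:4]`. The ring stays whole on both branches. Both paths make and break the same kinds of bond. They part at the hydrogen that O4 takes. The sulfoxides drawn for the two paths are mirror images, but either enantiomer can take either path.

The forecaster reasoned that the chain would have to rotate to bring a C2 hydrogen into line with the sulfur-oxygen bond. It reasoned that the ring would already hold a C3 hydrogen close to that line. The forecaster judged that a double bond inside the ring would be the more stable one. It argued that the transition state would feel some of that product stability. The forecaster expected that path 2 would have the lower barrier, and it guessed a figure for the gap.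

The level is ωB97M-V/def2-TZVP//B3LYP-D3(BJ)/def2-SVP in the gas phase, the energies are given in electronic energy and a barrier is counted from the reactant at its lowest located minimum, unless something else is named. On the order of the two barriers, the blind forecast that path 2 would have the lower barrier holds: the barrier in electronic energy above the reactant at its lowest located minimum at ωB97M-V/def2-TZVP//B3LYP-D3(BJ)/def2-SVP in the gas phase on path 1, 34.9 kcal/mol, is higher than that on path 2, 33.5 kcal/mol. The blind forecast of 2.0 kcal/mol for the gap by which path 2 would lie below the other, both barriers taken in electronic energy above the reactant at its lowest located minimum at ωB97M-V/def2-TZVP//B3LYP-D3(BJ)/def2-SVP in the gas phase, came out 0.6 kcal/mol too large, which counts as a hit.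

Now I walk each path to its saddle point. I fix my scale for bond change here: the bond orders are of Wiberg's kind, in the IAO basis, at B3LYP-D3(BJ)/def2-SVP.

I take path 2 now. Its saddle point shows 1.32 Å for H3-O4 and 1.30 Å for H3-C3 and 2.54 Å for C10-S7 at the transition state of path 2. How far has the new bond to H3 come? H3-O4 has covered 46% of the way to its product bond order. And the bond that H3 leaves? H3-C3 has covered 48% of the way to its product bond order. Do the two ends of the transfer keep pace? At the transition state of path 2, H3-C3 and H3-O4 are about equally far along.

Path 1 gets the same questions. Here the saddle point has 1.33 Å for H2-O4 and 1.28 Å for H2-C2 and 2.56 Å for C10-S7 at the transition state of path 1. What share of the way has H2 covered at each end? H2-O4 has covered 45% of the way to its product bond order, and H2-C2 has covered 47% of the way to its product bond order. Do these two keep pace? At the transition state of path 1, H2-C2 and H2-O4 are about equally far along.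

Where do the two saddle points stand along their paths? The transition state is central in both paths. And the departing sulfur? The two paths are about the same in the C10-S7 distance and the share of its change in bond order that C10-S7 has made, all at the transition state.

I set the two barriers side by side. The barrier in electronic energy above the reactant at its lowest located minimum at ωB97M-V/def2-TZVP//B3LYP-D3(BJ)/def2-SVP in the gas phase of path 2 lies 1.4 kcal/mol below that of path 1. I commit to the verdict: path 2 is favoured over path 1, of the paths computed.

Next I look at the two ends of each reaction, the reactant against the separated alkene and sulfur fragment. The reaction energy in electronic energy between the separate, relaxed molecules of the two sides at ωB97M-V/def2-TZVP//B3LYP-D3(BJ)/def2-SVP in the gas phase on path 1, 17.1 kcal/mol, is higher than that on path 2, 15.4 kcal/mol.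

One pair of barriers remains to read. The barrier in electronic energy above the reactant at its lowest located minimum at B3LYP-D3(BJ)/def2-SVP in the gas phase on path 1, 22.1 kcal/mol, is higher than that on path 2, 20.9 kcal/mol.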